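The chloro member is drawn as `Cl[C:4](=[CH2:3])[CH:2]=[O:6].C1C[CH:9]=[CH:7]O1>>Cl[C:4]1=[CH:2][O:6][C@@H:9]2CCO[C@@H:7]2[CH2:3]1`, and the bromo member as `Br[C:4](=[CH2:3])[CH:2]=[O:6].C1C[CH:9]=[CH:7]O1>>Br[C:4]1=[CH:2][O:6][C@H:9]2CCO[C@H:7]2[CH2:3]1`. The two reactions drawn here belong to one class: read from left to right, each is a hetero-Diels-Alder reaction of a heterodiene with an alkene.

Common to the chloro member and the bromo member is the alkene `[CH:9]1=[CH:7]OCC1`, a five-membered ring with one oxygen atom, in which C7 is bonded to that oxygen and C9 to a ring methylene carbon. Common as well is the skeleton of the heterodiene: O6 is double-bonded to C2, C2 is bonded to C4, and C4 is double-bonded to the methylene end C3. In both reactions two bonds form, C3-C7 and O6-C9, and they close a six-membered ring. No bond breaks. C2-O6, C3-C4 and C7-C9 each drop to a single bond, and C4-C2 rises to a double bond. The one group that is changed stands on C4: a chlorine atom in the chloro member, `[CH2:3]=[C:4](Cl)[CH:2]=[O:6]`, and a bromine atom in the bromo member, `[CH2:3]=[C:4](Br)[CH:2]=[O:6]`. C4 takes part in neither new bond; it is next to C3, an atom of the new bond C3-C7. Each product holds the six-membered ring fused to the five-membered ring along C7-C9, with the halogen on C4, an atom of the double bond C4-C2.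

Each structure is the one optimised in the gas phase, with the solvent model added by a single-point calculation; the numbers compared are electronic energies at B3LYP-D3(BJ)/def2-SVP; either member's barrier starts from the separated molecules; gaps of 1.0 kcal/mol or less are left uncalled. The chloro member's barrier stands at 17.0 kcal/mol and the bromo member's at 16.5 kcal/mol in the gas phase; the gap, 0.5 kcal/mol, is too close to call. For the chloro member the barrier in a conductor-like polarizable continuum model of acetonitrile is 17.4 kcal/mol, for the bromo member it is 18.6 kcal/mol, a gap of 1.2 kcal/mol with the chloro member as the lower. With the change of medium the chloro member's barrier moves by +0.4 kcal/mol and the bromo member's by +2.1 kcal/mol; the gap, the bromo member's barrier less the chloro member's, goes from -0.5 kcal/mol to +1.2 kcal/mol: a move of 1.7 kcal/mol. For the 110 pairs counted in this class, which 138 reactions make up, a gap moves by 0.5 kcal/mol in the median where a barrier moves by 1.0 kcal/mol (sizes alone), and by 1.3 kcal/mol or less in eight pairs of ten; 65 of the pairs have a gap that is called in the gas phase: in the conductor-like model of acetonitrile the order is kept in 63 of these, turned round in none and too close to call in 2; the count takes in this pair too. Turning to a further pair of the class, take the gap in the gas phase as the estimate of the gap in the conductor-like model of acetonitrile, usually to within 1.3 kcal/mol; the barriers themselves move at least twice as far: 1.0 kcal/mol in the median against 0.5 kcal/mol; how true the continuum model is lies outside these numbers. With 1.7 kcal/mol, the move of this pair's gap lies beyond the allowance of 1.3 kcal/mol; in the gas phase the two are too close to call; in the conductor-like model of acetonitrile the chloro member has the lower barrier.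

How often such an estimate holds was counted on some computed cases of the class; for further cases it may hold less often.

B3LYP-D3(BJ)/def2-SVP puts the gas-phase barriers too low: on the same geometries ωB97M-V/def2-TZVP gives 24.2 kcal/mol for the chloro member and 24.0 kcal/mol for the bromo member.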